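I start with what is drawn. The reactant is `O=[C:6]1[CH:1]=[C:4](c2ncco2)[C@@H:7]1Cl`, a four-membered ring of C6, C1, C4 and C7. C6 carries the carbonyl oxygen. C7, next to it, carries the chlorine and one hydrogen. C4 carries the oxazolyl group. C1 carries one hydrogen and is double-bonded to C4.

Which bond goes? C6-C7 breaks, and the ring opens. C6-C1 rises to a double bond, which gives the ketene. C4-C7 rises to a double bond, which gives the new alkene. C1-C4 drops to a single bond. I write out the path to the Z-alkene: `O=[C:6]1[CH:1]=[C:4](c2ncco2)[C@@H:7]1Cl>>O=[C:6]=[CH:1]/[C:4](c1ncco1)=[CH:7]/Cl`. I write out the path to the E-alkene: `O=[C:6]1[CH:1]=[C:4](c2ncco2)[C@H:7]1Cl>>O=[C:6]=[CH:1]/[C:4](c1ncco1)=[CH:7]\Cl`. The reactants drawn for the two paths are mirror images, but either enantiomer can take either path. The same bonds change on both paths. The fork lies in one place, the geometry of the new alkene. In the Z-alkene the chlorine stands cis to the oxazolyl group and trans to C1. In the E-alkene the chlorine stands cis to C1 and trans to the oxazolyl group.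

Now the forecast from the structures alone. The forecaster reasoned that the two paths would differ only in the sense of rotation about the breaking C6-C7 bond. It reasoned that the chlorine on C7 would turn inward toward the growing ketene on the E-alkene path and outward on the Z-alkene path. The forecaster judged that the chlorine would act as a pi donor through its lone pairs. An inward turn should push a filled orbital into the region of the breaking bond, and that contact should be repulsive. An outward turn should avoid this. The forecaster thought that the oxazolyl group would discriminate only weakly between the paths. The forecaster expected that the Z-alkene path would have the lower barrier. The forecaster guessed a size for the gap from what a halogen donor would bring.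

Unless something else is named, an energy here is an electronic energy at ωB97M-V/def2-TZVP on geometries from B3LYP-D3(BJ)/def2-SVP in the gas phase, and a barrier is counted from the reactant at its lowest located minimum. The blind forecast that the Z-alkene path would have the lower barrier holds: the barrier in electronic energy above the reactant at its lowest located minimum at ωB97M-V/def2-TZVP//B3LYP-D3(BJ)/def2-SVP in the gas phase on the Z-alkene path, 26.0 kcal/mol, is lower than that on the E-alkene path, 34.4 kcal/mol. As for the size of the margin, the blind forecast of 5.0 kcal/mol for the gap by which the Z-alkene path would lie below the other, both barriers taken in electronic energy above the reactant at its lowest located minimum at ωB97M-V/def2-TZVP//B3LYP-D3(BJ)/def2-SVP in the gas phase, came out 3.4 kcal/mol too small.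

Next I walk each path to its saddle point, and I need a yardstick. The bond orders are of Wiberg's kind, in the IAO basis, at B3LYP-D3(BJ)/def2-SVP. I take the Z-alkene path. C6-C7 has made 58% of its change in bond order at the Z-alkene transition state. Then I take the E-alkene path. C6-C7 has made 60% of its change in bond order at the E-alkene transition state. I place both saddle points along their paths. The transition state is central in both paths.

Now I commit on the fork. The barrier in electronic energy above the reactant at its lowest located minimum at ωB97M-V/def2-TZVP//B3LYP-D3(BJ)/def2-SVP in the gas phase of the Z-alkene path lies 8.4 kcal/mol below that of the E-alkene path. I write the result down. The Z-alkene path is favoured over the E-alkene path, of the paths computed.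

What sets the two saddle points apart? I hold the breaking bond side by side. The share of its change in bond order that C6-C7 has made at the E-alkene transition state, 60%, and that at the Z-alkene transition state, 58%, are about the same.

I look at the two barriers once more, with the method that made the geometries. The barrier in electronic energy above the reactant at its lowest located minimum at B3LYP-D3(BJ)/def2-SVP in the gas phase on the Z-alkene path, 22.7 kcal/mol, is lower than that on the E-alkene path, 31.4 kcal/mol.

Last, I turn to the two products. Each has the same ketene end, and they part only at the alkene. The reaction energy in electronic energy between the separate, relaxed molecules of the two sides at ωB97M-V/def2-TZVP//B3LYP-D3(BJ)/def2-SVP in the gas phase on the E-alkene path, -4.5 kcal/mol, is lower than that on the Z-alkene path, 1.3 kcal/mol.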